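Let us put the reactant on the board, `C[C:4]1(C)[C:7](=[O:8])[NH:2]1`, and read what is drawn. It is a ring of three atoms, namely C4, C7 and N2. C4 carries two methyl groups. C7 carries the oxygen O8 as a carbonyl group. N2 carries one hydrogen. On the product side we have `[O+:8]#[C-:7]` and `C[C:4](C)=[NH:2]`. C7 leaves with O8, so both of its ring bonds have to go: C4-C7 breaks, and N2-C7 breaks. What remains of the ring is the pair C4 and N2, and C4-N2 rises to a double bond, while C7-O8 rises to a triple bond.

What would one say from the drawing alone? The forecaster reasoned that the two pairs of electrons are shared out in a single pass, so it expected no intermediate on the way. It expected the two breaking bonds to move unevenly. The forecaster argued that the nitrogen lone pair and the growing pi bond to C4 should help N2-C7 to loosen. The forecaster pictured C4-C7 as a plain carbon-carbon bond to a quaternary centre, which should stretch mainly past the saddle point. On the height, the forecaster thought that the small ring and the two methyl groups should make the climb easier, while the loss of two sigma bonds should keep it costly. The forecaster judged that the bonds would be partly broken and the pi bond partly made at the top, so the saddle point should lie midway.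

Now we walk along the path. Two conventions before any number: the level is B3LYP-D3(BJ)/def2-SVP in the gas phase and the energies are given in electronic energy, unless something else is named; a barrier is counted from the minimum at the reactant end of the path; and the bond orders are of Wiberg's kind, in the IAO basis.

We stop on the way up and look at the two ring bonds of C7 side by side: at 25% of the stretch of the path in which the bonds change the electronic energy at B3LYP-D3(BJ)/def2-SVP in the gas phase is 32.6 kcal/mol above the minimum at the reactant end of the path, with C4-C7 at 1.46 Å (bond order 1.01), N2-C7 at 1.87 Å (0.64). Where does the top come? In the calculation, the transition state comes at 38% of the stretch of the path in which the bonds change. There, at the transition state, N2-C7 is further along than C4-C7. The climb itself comes out as a barrier of 37.1 kcal/mol in electronic energy above the minimum at the reactant end of the path at B3LYP-D3(BJ)/def2-SVP in the gas phase. A single-point energy on the same geometry yields a barrier of 35.8 kcal/mol in electronic energy above the minimum at the reactant end of the path at ωB97M-V/def2-TZVP//B3LYP-D3(BJ)/def2-SVP in the gas phase. On the height, then: the blind forecast of 35.0 kcal/mol for the barrier in electronic energy above the minimum at the reactant end of the path at B3LYP-D3(BJ)/def2-SVP in the gas phase came out 2.1 kcal/mol too low.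

How do the two bonds share the stretch? For the bond to nitrogen, N2-C7 reaches half of its change at 32% of the stretch of the path in which the bonds change. For the bond to carbon, C4-C7 reaches half of its change at 61% of that stretch. The blind forecast that N2-C7 would change before C4-C7 along the path holds: along the path N2-C7 changes before C4-C7. As for the number of stages, the forecast that the path would run in one stage holds: along the path the bonds change in one stage.

Next we go to the far end and ask what still ties C7 to the other two atoms. Close to the product end, at 96% of the stretch of the path in which the bonds change the electronic energy at B3LYP-D3(BJ)/def2-SVP in the gas phase is 1.8 kcal/mol above the minimum at the reactant end of the path, with C4-C7 at 2.34 Å (bond order 0.07), N2-C7 at 2.68 Å (0.07).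

That leaves the place of the saddle point among the bond changes, where the blind forecast that the transition state would be central does not hold: judged by how far the bond changes have come, the transition state is early.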